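For the step `C=C[C:2]#[N+:8][O-:3].O=C(C(F)(F)F)[C:1]1=[CH:6]CCC1>>C=C[C:2]1=[N:8][O:3][C@H:6]2CCC[C@@:1]12C(=O)C(F)(F)F`, which bonds change, how far has each come at the transition state, and how high is the barrier?

C2-C1 and O3-C6 have to form. No bond has to break outright: as drawn, C1-C6 drops to a single bond and C2-N8 drops to a double bond. As drawn, from left to right, this step is a 1,3-dipolar cycloaddition of a nitrile oxide to an alkene. Partner A is `C=C[C:2]#[N+:8][O-:3]`, which bears C2, O3 and N8, and partner B is `O=C([C:1]1=[CH:6]CCC1)C(F)(F)F`, which bears C1 and C6. On partner A, C2 carries a vinyl group, and N8 is bonded to both C2 and O3. On partner B, C1 carries a carbonyl group with a trifluoromethyl group on it, C6 carries a hydrogen, and both atoms belong to a ring of five carbons. Joining C2 to C1 and O3 to C6 closes a new ring through N8. The open questions are these: does the path pass through an intermediate, which new bond has come further at the transition state, which way do electrons run, and what does each partner pay to reach its shape?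

On the first question, the path runs in one stage, and along the path O3-C6 and C2-C1 change together. The saddle point has a single imaginary frequency of 404i cm-1. C2-C1 makes up 58% of the stretching of the two forming bonds in the imaginary mode, and O3-C6 makes up 42% of the stretching of the two forming bonds in the imaginary mode.

How long are the new bonds there? The reacting atoms form a ring of five atoms, with the carbonyl group on C1 turned s-trans to the C1-C6 double bond, and the optimised structure has C2-C1 at 2.26 Å and O3-C6 at 2.15 Å at the transition state. The finished ring has C2-C1 at 1.53 Å at the product end of the path and O3-C6 at 1.45 Å.

How far has each bond come? By bond order is meant the Wiberg bond order in the IAO basis, by charge the IAO charge, at B3LYP-D3(BJ)/def2-SVP. The new bonds show a bond order of 0.25 for C2-C1 at the transition state and a bond order of 0.29 for O3-C6. The bonds already present show a bond order of 2.07 for C2-N8, a bond order of 1.45 for C1-C6 and a bond order of 1.38 for N8-O3. In terms of progress, C2-C1 has covered 27% of the way to its product bond order, and O3-C6 has covered 32% of the way to its product bond order. At the transition state, O3-C6 and C2-C1 are about equally far along. On average the two forming bonds stand at 29% of their change in bond order at the transition state, and this is an early transition state.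

Which pairing of frontier orbitals lies closer? The gap from the HOMO of partner B to the LUMO of partner A at B3LYP-D3(BJ)/def2-SVP, 5.9 eV, is larger than the gap from the HOMO of partner A to the LUMO of partner B at B3LYP-D3(BJ)/def2-SVP, 4.5 eV. On partner A, the calculation has O3 with a charge of -0.37 e at the reactant end of the path and O3 with a charge of -0.30 e at the transition state. On partner B, it has C1 with a charge of -0.07 e at the reactant end of the path and C1 with a charge of -0.09 e at the transition state.

Now the energies: here the level is ωB97M-V/def2-TZVP//B3LYP-D3(BJ)/def2-SVP in the gas phase, energies are told in electronic energy and a barrier is measured from the separated molecules, save where something else is named. How high is the climb? The step has an 8.9 kcal/mol barrier above the separated molecules, in electronic energy at ωB97M-V/def2-TZVP//B3LYP-D3(BJ)/def2-SVP in the gas phase.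

What does bending each partner cost? The electronic distortion energy of partner A at B3LYP-D3(BJ)/def2-SVP in the gas phase, 20.6 kcal/mol, is larger than that of partner B, 5.2 kcal/mol. Set against this cost is an electronic interaction energy of -21.4 kcal/mol between the two distorted partners at the transition state at B3LYP-D3(BJ)/def2-SVP in the gas phase.

Where does the step end? It ends with a reaction energy of -47.7 kcal/mol between the separate, relaxed molecules of the two sides, in electronic energy at ωB97M-V/def2-TZVP//B3LYP-D3(BJ)/def2-SVP in the gas phase.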